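Bonds to make and break, by label, in `C[C:6](=[O:2])[C:10](C(F)F)=[C:9]=[O:5].C[C:3]#[C:1]C>>C[c:6]1[o:2][c:3](C)[c:1](C)[c:9](=[O:5])[c:10]1C(F)F`: O2-C3 and C9-C1 form, and none breaks outright. The step drawn here, read from left to right, is a [4+2] cycloaddition of an alpha-oxoketene with an alkyne to a 4H-pyran-4-one.

Notes on the partners. `C[C:6](=[O:2])[C:10](=[C:9]=[O:5])C(F)F` is a chain O2, C6, C10, C9, O5, with C6 a ketone carbon that carries a methyl group and is double-bonded to O2. C10 is joined to C6 by a single bond, carries the difluoromethyl group and is double-bonded to C9, the ketene carbon, which is double-bonded to O5. The alkyne `C[C:3]#[C:1]C` is symmetric: C3 and C1 are triply bonded and each carries one methyl group. In `C[c:3]1[o:2][c:6](C)[c:10](C(F)F)[c:9](=[O:5])[c:1]1C` the six-membered ring runs O2, C3, C1, C9, C10, C6, with O5 outside the ring on C9. C3-C1 drops to a double bond. O2-C6 drops to a single bond, C6-C10 rises to a double bond, and C10-C9 drops to a single bond.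

A barrier is counted from the separated molecules; the barriers told here are electronic energies, all at B3LYP-D3(BJ)/def2-SVP; no structure was relaxed in a solvent model: each such model acts on the gas-phase geometries as they are. In the gas phase this step's barrier is 11.7 kcal/mol; in a conductor-like polarizable continuum model of acetonitrile it is 12.7 kcal/mol: the change of medium shifts the barrier by +1.0 kcal/mol. With 277 steps of this class counted, the same change of medium shifts the barrier by +2.6 kcal/mol in the median, and by +1.4 kcal/mol to +3.3 kcal/mol in eight of ten; this step, itself counted, lies below that span. Where a further step of this class comes in, the barrier in the gas phase plus 2.6 kcal/mol serves as the estimate of the one in the conductor-like model of acetonitrile; that estimate has a margin of 1.2 kcal/mol, the farthest that the span runs from its median; such a margin leaves the continuum model's own error aside. Taking this step as the case, 11.7 kcal/mol plus 2.6 kcal/mol is 14.3 kcal/mol; the barrier computed in the conductor-like model of acetonitrile is 12.7 kcal/mol, a distance of 1.6 kcal/mol, outside the margin; the barrier in the gas phase, left as it is, lies 1.0 kcal/mol from the value computed in the conductor-like model of acetonitrile: nearer than the rule's estimate.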